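The reactant `C[c:7]1[n:2][n:3][c:1](N)[n:4]1[CH3:5]` is a five-membered ring made of two carbons and three nitrogens. C7 carries a methyl group and is bonded in the ring to N2 and N4. N4 carries the methyl carbon C5 and links C7 to C1. C1 bears the amino group and is bonded to N3, which is bonded to N2. In the product `C[C:7]1([CH3:5])[N:2]=[N:3][C:1](N)=[N:4]1` the carbon C5 stands on C7, so that C7 has two methyl groups and four single bonds. The labelled reaction is `C[c:7]1[n:2][n:3][c:1](N)[n:4]1[CH3:5]>>C[C:7]1([CH3:5])[N:2]=[N:3][C:1](N)=[N:4]1`. Two events define the step as drawn: C7-C5 forms, and C5-N4 breaks. The remaining ring bonds are redrawn around them, with double bonds in the product between N2 and N3 and between C1 and N4.

From the structures, the forecaster reasoned that the methyl carbon would bridge N4 and C7 in a three-centre arrangement. It reasoned that a methyl group has no lone pair and no pi system to support such bridging, so the barrier should be intrinsically costly. The forecaster argued that the ring gives up its cyclic delocalisation in the step, so the product should lie well above the reactant and the barrier should be very large. The forecaster inferred that a transition state on such a climb should look like the product and come late. It expected the bond from C5 to N4 to be largely gone by the time the bond from C5 to C7 tightens, so the breaking bond should change before the forming one. The forecaster thought that a free methyl fragment would be too unstable to be a minimum, so the migration should pass in a single stage through one transition state.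

Two conventions are needed to follow the path. For the energies, energies are given in electronic energy at B3LYP-D3(BJ)/def2-SVP in the gas phase, unless something else is named, and a barrier is counted from the minimum at the reactant end of the path. For the bonding, the bond orders are of Wiberg's kind, in the IAO basis and the charges are IAO charges.

What to look at on the way is the position of C5 between its two ring neighbours. On the reactant side of the summit, 27% into the stretch of the path in which the bonds change, the electronic energy at B3LYP-D3(BJ)/def2-SVP in the gas phase stands at 49.7 kcal/mol above the minimum at the reactant end of the path; C7-C5 is 2.10 Å long (bond order 0.10), C5-N4 is 1.70 Å long (0.83). The next thing to ask is where the summit stands, and the transition state comes at 57% of the stretch of the path in which the bonds change. The top of the path corresponds to a barrier of 67.9 kcal/mol in electronic energy above the minimum at the reactant end of the path at B3LYP-D3(BJ)/def2-SVP in the gas phase. A single-point energy on the same geometries yields a barrier of 64.6 kcal/mol in electronic energy above the minimum at the reactant end of the path at ωB97M-V/def2-TZVP//B3LYP-D3(BJ)/def2-SVP in the gas phase. On the height, the blind forecast of 65.0 kcal/mol for the barrier in electronic energy above the minimum at the reactant end of the path at B3LYP-D3(BJ)/def2-SVP in the gas phase came out 2.9 kcal/mol too low. Regarding the place of the summit among the bond changes, the blind forecast that the transition state would be late does not hold: judged by how far the bond changes have come, the transition state is central.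

How do the two bonds to C5 share the stretch? For the forming bond, C7-C5 is half changed at 60% of the stretch of the path in which the bonds change; for the breaking bond, C5-N4 is half changed at 53% of that stretch. As to the sequence, the blind forecast that C5-N4 would change before C7-C5 along the path has the numbers leaning in its favour: they put C5-N4 ahead, though not by enough on every measure for a firm call.

Beyond the summit the point of interest is how C5 settles on C7 at the product end. There, 98% into the stretch of the path in which the bonds change, the electronic energy at B3LYP-D3(BJ)/def2-SVP in the gas phase stands at 39.0 kcal/mol above the minimum at the reactant end of the path; C7-C5 is 1.67 Å long (bond order 0.89), C5-N4 is 2.19 Å long (0.04). The blind forecast that the path would run in one stage holds: the path runs in one stage.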